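Which bonds form and which break? Here is the drawing to read them from: `[H]/N=[CH:2]\[C:3](=[C:4](/O)C(=O)O)[NH2:7]>>[H]/N=[CH:2]\[C:4](O)(C(=O)O)[C-:3]=[NH2+:7]`. One bond forms and one breaks. C4-C2 forms, and C3-C2 breaks. The carbon C2 lets go of C3 and takes hold of the neighbour C4, a shift by one place along the chain.

Walk along the molecule on the left of the arrow and you see what it is. At one end stands an imine: a nitrogen with one hydrogen, doubly bonded to C2, which carries a hydrogen of its own. C2 is joined to C3. C3 bears the amino group N7 and is doubly bonded to C4. C4 bears a hydroxyl group and a carboxylic acid group. The whole thing is an open chain, with no ring anywhere. Count the hydrogens while you are here: one on the imine nitrogen, one on C2, two on N7, one on the hydroxyl group and one on the acid group.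

Two further bonds change their order in the drawing. C4-C3 drops to a single bond. C3-N7 rises to a double bond. Look at what stands on the right of the arrow. C4 now has four single bonds: to the hydroxyl group, to the acid group, to C3 and to the imine carbon C2. C3 keeps two neighbours, C4 and N7, and is drawn with a formal negative charge. N7, still with its two hydrogens, is drawn with a formal positive charge. Every hydrogen stays on the atom where it started.

Now the other drawing: `C1=N[C@H:1]2C[C@H:6]2[O:8]1>>C1=N[CH2:1]C[C-:6]=[O+:8]1`. Here one bond forms and two break. C1-H6 forms; C6-H6 breaks; C6-C1 breaks. The molecule is a bicycle. A ring of five, made of an oxygen, a carbon with one hydrogen, a nitrogen and two further carbons, shares one edge with a ring of three, whose third corner is a methylene group. The shared edge is C6-C1, the bond that breaks. C1 is bonded to the ring nitrogen, C6 to the ring oxygen O8, and C6 carries H6. Count the hydrogens here too: one on the carbon between nitrogen and oxygen, one on C1, two on the methylene group, and H6 on C6.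

When the shared edge goes, the two rings merge into a single ring of six. H6 ends on C1, which then is a methylene group. C6-O8 rises to a double bond. C6 is left with no hydrogen and is drawn with a formal negative charge, O8 with a formal positive one.

Where are the two alike? In each drawing a group hops from one carbon to the carbon next door. The carbon it leaves ends with two neighbours, a formal negative charge and a new double bond to a heteroatom that takes the formal positive charge. In each, three of the four named atoms form a ring at the saddle point, and a bond that changes lies outside that ring. The differences are plain too. The traveller is a carbon with its imine in the first reaction and a single hydrogen atom in the second. The heteroatom is a nitrogen in the first reaction and an oxygen in the second. The first reaction takes place in an open chain with hydroxyl, acid and amino groups and leaves the chain open; the second opens a ring of three inside a bicycle and bears none of those groups.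

Reading the two drawings against each other, one or more of the bonds that form or break in the second reaction end at a hydrogen atom, in the first reaction none does; both start from one molecule and end as one.

Each barrier is counted from the minimum at the reactant end of the path; all stand at ωB97M-V/def2-TZVP on geometries from B3LYP-D3(BJ)/def2-SVP in the gas phase. A frequency calculation at B3LYP-D3(BJ)/def2-SVP gives the zero-point and thermal terms; the temperature is 298.15 K. For the first reaction, in kcal/mol: 60.7 in electronic energy, 58.8 with zero-point energy, 58.6 as an enthalpy, 59.3 as a free energy (harmonic, 1 atm), 59.2 as a free energy (low modes after Grimme, 1 M). The barrier of the second reaction, kind by kind, in kcal/mol: 61.7 (electronic energy), 58.4 (with zero-point energy), 58.3 (enthalpy), 58.4 (free energy, harmonic, 1 atm), 58.4 (free energy, low modes after Grimme, 1 M). A move of the standard state from 1 atm to 1 M changes neither free-energy barrier: one species goes in and one saddle point comes out in each reaction. The low modes' treatment after Grimme moves the first reaction's barrier by about 0.0 and the second's by about 0.0 kcal/mol in the last step, apart from the standard state.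

Take the carbon shift among its computed relatives: -1.9 kcal/mol is the first reaction's zero-point step; the 665 reactions from one molecule with no hydrogen among the atoms whose bonds form or break, whose changing bonds close a ring of three, have a median of -1.8, with the first tenth at -2.6 and the last at -1.0 kcal/mol: it lies between the two tenths. For the hydrogen that goes from C6 to C1, -3.3 kcal/mol is the second reaction's zero-point step; the 830 reactions from one molecule, where a hydrogen goes from carbon to carbon, have a median of -3.7, with the first tenth at -5.2 and the last at -2.7 kcal/mol: it lies between the two tenths. Now put the two shifts next to each other; the calculation finds that adding zero-point energy moves the second reaction's barrier by -3.3 and the first reaction's by -1.9 kcal/mol: the second reaction's step is the lower by 1.4 kcal/mol. Count the bonds to hydrogen off the drawings, six in the open chain and five in the bicycle, and you find that above 2,500 cm-1 the first reaction has six modes in the reactant and six at the saddle point, the second five and four; in both the first count equals the number of bonds to hydrogen atoms. With C6-H6 among the breaking bonds, of the two zero-point steps the modes above 2,500 cm-1 give +0.1 in the first reaction and -4.7 kcal/mol in the second, 4.8 kcal/mol apart, the lower in the second reaction; all other modes together give -2.0 in the first and +1.4 kcal/mol in the second. For a hydrogen shift placed beside a carbon shift, the zero-point step is the lower where a hydrogen is among the atoms whose bonds form or break, as in 79 of 100 pairs of this kind. In the second reaction the bond to hydrogen that is being broken has lost its stiff stretch at the saddle point: that motion has become the way over the barrier; half a quantum of a stretch near 3,000 cm-1, some 4 kcal/mol, is no longer there to be paid. Return now to the carbon shift and the hydrogen shift side by side: the two barriers lie within 1.0 kcal/mol of each other at both ends of the series, in electronic energy and in free energy (low modes after Grimme, 1 M).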